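`C/[N+:5]([CH2-:4])=[CH:7]/[C:8](C)=O.FC(F)(F)[CH:6]=[CH2:1]>>C[N:5]1[CH2:4][C@H:6](C(F)(F)F)[CH2:1][C@H:7]1[C:8](C)=O`

`CC(=O)/[CH:7]=[N+:5](/C)[CH2-:4].O=[N+]([O-])[CH:6]=[CH2:1]>>CC(=O)[C@@H:7]1[N:5](C)[CH2:4][C@@H:6]([N+](=O)[O-])[CH2:1]1`

Taken from left to right as drawn, each of the two reactions is a 1,3-dipolar cycloaddition of an azomethine ylide to an alkene.

The single change between the two reactions is the group on C6: a trifluoromethyl group in the trifluoromethyl member, a nitro group in the nitro member. On the left-hand side of each reaction stand two molecules. One is the same azomethine ylide in both members, with a negative formal charge on the methylene carbon C4 and a positive one on N5, which carries a methyl group. Its carbon-nitrogen double bond ends at C7, which bears an acetyl group through C8. The other is a monosubstituted alkene, with C6 doubly bonded to the terminal methylene carbon C1. On the right-hand side stands one molecule, with a five-membered ring of N5, C4, C6, C1 and C7. C7-C1 and C4-C6 are new bonds in both members. C1-C6 drops to a single bond, as does the carbon-nitrogen double bond of the ylide, and the ylide's two formal charges are gone. No bonded pair of atoms is separated. On the left-hand side the changed group sits on C6, one of the two alkene carbons, directly on an atom that receives a new bond. On the right-hand side it stands on that same atom, now a ring carbon bonded to C4 and C1, and one ring atom, C1, separates it from C7.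

The four numbers rest on the structures optimised in the gas phase; both reaction energies are defined alike: the difference between the separate, relaxed molecules of the two sides, with the left-hand side subtracted; reaction energies are ranked with their signs, the more negative being the lower, and not ranked at 1.0 kcal/mol or less apart; the level B3LYP-D3(BJ)/def2-SVP and electronic energy are common to the four reaction energies. Taken in the gas phase, the reaction energy is -54.0 kcal/mol in the trifluoromethyl member's case and -53.3 kcal/mol in the nitro member's; with a difference of 0.7 kcal/mol no lower member is named. The trifluoromethyl member's reaction energy in a conductor-like polarizable continuum model of acetonitrile amounts to -49.2 kcal/mol, the nitro member's to -48.1 kcal/mol, so that the trifluoromethyl member lies 1.1 kcal/mol lower. The difference, the nitro member's reaction energy less the trifluoromethyl member's, is itself a reaction energy: that of a formal exchange, the nitro member's reaction run forwards and the trifluoromethyl member's run backwards. The shifts from the gas phase to the conductor-like model of acetonitrile are +4.8 kcal/mol (the trifluoromethyl member) and +5.2 kcal/mol (the nitro member); the difference reads +0.7 kcal/mol in the gas phase and +1.1 kcal/mol in the conductor-like model of acetonitrile and so changes by 0.4 kcal/mol. For this class the count runs over 381 pairs, which draw on 354 reactions: 0.5 kcal/mol is the median size of a difference's change, 4.3 kcal/mol that of a reaction energy's shift; in eight pairs out of ten the change is 1.0 kcal/mol or less; a lower member is named in the gas phase in 298 pairs; in the conductor-like model of acetonitrile that member stays lower in 280, gives way in none, and the call is too close in 18; the pairs counted for the class include this pair. If a pair is a new one of this class, the difference in the gas phase serves as the estimate in the conductor-like model of acetonitrile, to within 1.0 kcal/mol eight times out of ten; the ranking is kept in 280 of 298 ranked pairs; one reaction energy alone shifts by 4.3 kcal/mol in the median, at least double the 0.5 kcal/mol of a difference; what is measured is the change of medium, not the error of the continuum model. Held against that rule, this pair's difference changes by 0.4 kcal/mol, within the rule's 1.0 kcal/mol; no ranking can be given in the gas phase; in the conductor-like model of acetonitrile the trifluoromethyl member is the lower.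

How often such an estimate holds was counted on some computed cases of the class; for further cases it may hold less often.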